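What the forecaster had: the two structures, the bonds that change, the level, the medium and the question. What it lacked: every number of the calculation, so no energy, no length and no charge. The reaction as drawn is `Cc1ccc[n:4]c1.[CH3:8][Br:6]>>Cc1ccc[n+:4]([CH3:8])c1.[Br-:6]`. As drawn, from left to right, this step is a Menshutkin-type alkylation of an azine at nitrogen by an alkyl halide. Partner A is `Cc1ccc[n:4]c1`, which bears N4, and partner B is `[CH3:8][Br:6]`, which bears Br6 and C8.

Reading the drawing first. The ring has six atoms, one of them nitrogen, and a methyl group sits on the ring carbon meta to that nitrogen. Both ring carbons next to N4 carry hydrogen. In partner B, C8 is a methyl carbon bearing Br6. N4-C8 forms and C8-Br6 breaks, so N4 ends up with a formal positive charge and Br6 leaves as bromide.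

The forecaster reasoned that N4 would attack C8 from the back and expel bromide. It expected the ring methyl group to give only a mild inductive push, one that should make N4 slightly more nucleophilic. The forecaster thought that nothing at N4 should hinder the approach. It judged partner B to be the least encumbered electrophile of its kind, and it judged bromide to be a good leaving group. The forecaster concluded that the top of the climb should be reached without great cost, and it inferred one firm value for the barrier in electronic energy.

On geometry the forecaster pictured N4-C8 partly formed and C8-Br6 partly broken. The forecaster assumed that a displacement of this kind would be roughly synchronous. It expected C8-Br6 to stretch beyond its normal length, and it expected N4-C8 to stay longer than a full bond yet within bonding range. It concluded that the transition state would be central.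

Now the computed structures, one bond at a time, beginning with the bond that has to break. The optimised geometry opens with C8-Br6 at 1.97 Å at the reactant end of the path. The saddle point then has C8-Br6 at 2.37 Å at the transition state. The forecast of 2.45 Å for C8-Br6 came out 0.08 Å too long, which counts as a hit.

Next, the bond that has to form. The optimised saddle point has N4-C8 at 2.17 Å. The forecast of 2.10 Å for N4-C8 came out 0.07 Å too short, which counts as a hit. For reference, the cation has N4-C8 at 1.48 Å at the product end of the path.

What does the motion over the top look like? The saddle point carries a single imaginary frequency of 460i cm-1 and an angle N4-C8-Br6 of 180° at the transition state. Of the stretching of the two forming and breaking bonds in the imaginary mode, N4-C8 makes up 52%. Along the path the bonds change in one stage.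

How far have the bonds come by then? The bond orders are of Wiberg's kind, in the IAO basis and the charges are IAO charges, at B3LYP-D3(BJ)/ma-def2-SVP (with p functions on hydrogen). Take the charges. Br6 carries -0.12 e on Br6 at the reactant end of the path and then -0.56 e on Br6 at the transition state. N4 carries -0.32 e on N4 at the reactant end of the path and then -0.18 e on N4 at the transition state. Partner B has taken up 0.25 e of charge at the transition state.

Now the bond orders themselves. The saddle point has a bond order of 0.31 for N4-C8 at the transition state and a bond order of 0.57 for C8-Br6. N4-C8 has made 32% of its change in bond order, and C8-Br6 has made 43% of its change in bond order. The two forming and breaking bonds have made 37% of their change in bond order on average. The blind forecast that the transition state would be central does not hold: the transition state is early.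

That leaves the energy. Barriers are counted from the separated molecules; unless something else is named they are given in electronic energy, in a conductor-like polarizable continuum model of acetonitrile, at ωB97M-V/def2-TZVP//B3LYP-D3(BJ)/ma-def2-SVP (with p functions on hydrogen); the geometries were optimised in that medium too. For the whole step the calculation arrives at a -18.8 kcal/mol reaction energy in electronic energy between the separate, relaxed molecules of the two sides at ωB97M-V/def2-TZVP//B3LYP-D3(BJ)/ma-def2-SVP (with p functions on hydrogen) in a conductor-like polarizable continuum model of acetonitrile. The frontier orbitals come in here as well: the gap from the HOMO of partner A to the LUMO of partner B at B3LYP-D3(BJ)/ma-def2-SVP (with p functions on hydrogen), 6.6 eV, and the gap from the HOMO of partner B to the LUMO of partner A at B3LYP-D3(BJ)/ma-def2-SVP (with p functions on hydrogen), 6.7 eV, are about the same. Then the cost of reaching the saddle point, split by partner. The 0.2 kcal/mol of electronic energy to distort partner A, the 16.6 kcal/mol of electronic energy to distort partner B and the electronic interaction energy of -7.5 kcal/mol between them add up to the barrier of 9.3 kcal/mol in electronic energy above the separated molecules at B3LYP-D3(BJ)/ma-def2-SVP (with p functions on hydrogen) in a conductor-like polarizable continuum model of acetonitrile. Last comes the height that the whole question was about: the calculation ends on a barrier of 14.7 kcal/mol in electronic energy above the separated molecules at ωB97M-V/def2-TZVP//B3LYP-D3(BJ)/ma-def2-SVP (with p functions on hydrogen) in a conductor-like polarizable continuum model of acetonitrile. The blind forecast of 22.0 kcal/mol for the barrier in electronic energy above the separated molecules at ωB97M-V/def2-TZVP//B3LYP-D3(BJ)/ma-def2-SVP (with p functions on hydrogen) in a conductor-like polarizable continuum model of acetonitrile came out 7.3 kcal/mol too high.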